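`CC[C:5](C)=[N+:7]=[N-:6].c1cc([C:1]#[CH:3])ccn1`

Two bonds have to be made here, C5-C3 and N6-C1, in the reaction as drawn: `CC[C:5](C)=[N+:7]=[N-:6].c1cc([C:1]#[CH:3])ccn1>>CC[C@:5]1(C)[N:7]=[N:6][C:1](c2ccncc2)=[CH:3]1`. As drawn, from left to right, this step is a 1,3-dipolar cycloaddition of a diazo compound to an alkyne.

No bond has to be broken outright. C5-N7 drops to a single bond, and C3-C1, drawn triple in the alkyne, stands as a double bond in the product. N7-N6 is drawn double at both ends, and the formal charges on N7 and N6 in the diazo compound are gone in the product. On the diazo side, C5 carries a methyl and an ethyl group and is bonded to N7, the central nitrogen, which is bonded in turn to the terminal N6. On the alkyne side, C1 carries the pyridine ring, at the ring carbon para to its nitrogen, and C3 carries the terminal hydrogen. The new bonds thus link C5 to the alkyne carbon that bears hydrogen, and N6 to the alkyne carbon that bears the ring. The product as drawn holds a ring of five atoms. In that ring, C5 keeps its methyl and ethyl groups and has N7 and C3 as its other two neighbours.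

The drawing leaves open how high the path runs and in which order the bonds change. What follows is electronic energy at B3LYP-D3(BJ)/def2-SVP in the gas phase, with each barrier counted from the complex of the two partners, wherever nothing else is named. The charges are IAO charges and the bond orders are of Wiberg's kind, in the IAO basis.

The pairs to watch are C5 with C3 and N6 with C1, and in the calculation once 1% of the stretch of the path in which the bonds change lies behind, the electronic energy at B3LYP-D3(BJ)/def2-SVP in the gas phase has come to 8.7 kcal/mol above the complex of the two partners; C5-C3 measures 2.56 Å (bond order 0.07), N6-C1 measures 2.79 Å (0.04).

Where does the transition state lie? The transition state lies at 27% of the stretch of the path in which the bonds change. How high does it stand? The calculation gives a barrier of 13.9 kcal/mol at B3LYP-D3(BJ)/def2-SVP in the gas phase, in electronic energy, above the complex of the two partners. Beside it stands a barrier of 15.3 kcal/mol at ωB97M-V/def2-TZVP//B3LYP-D3(BJ)/def2-SVP in the gas phase, in electronic energy, above the complex of the two partners.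

How far have the bond changes come at that saddle point? Judged by how far the bond changes have come at the transition state, 23% on average (under 40% early, over 60% late), the transition state is early; the per cent of the stretch says where it lies on the way, which is another measure. Which of the two new bonds, C5-C3 or N6-C1, has come further there? At the transition state, C5-C3 is further along than N6-C1.

Do C5-C3 and N6-C1 change together, or one after the other? Along the path C5-C3 changes before N6-C1. In terms of progress, C5-C3 has made half of its change by 38% of the stretch of the path in which the bonds change, and N6-C1 has made half of its change by 64% of that stretch. The path runs in one stage.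

Turning again to the pairs C5 with C3 and N6 with C1, once 49% of the stretch of the path in which the bonds change lies behind, the electronic energy at B3LYP-D3(BJ)/def2-SVP in the gas phase has come to 4.5 kcal/mol above the complex of the two partners; C5-C3 measures 1.84 Å (bond order 0.71), N6-C1 measures 2.32 Å (0.39). At 49% of that stretch the path is not yet at its end: the energy there lies 54.8 kcal/mol above the minimum at the product end of the path. The step carries a -50.3 kcal/mol reaction energy at B3LYP-D3(BJ)/def2-SVP in the gas phase, in electronic energy, between the minima at the two ends of the path.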